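I start with the drawing. The chloro member reads `CC(C)/[CH:4]=[N+:8](\C)[CH2-:6].Cl[C:7]#[CH:2]>>CC(C)[C@H:4]1[N:8](C)[CH2:6][CH:2]=[C:7]1Cl`. On the ylide side, N8 stands between two carbons. C4 carries an isopropyl group and one hydrogen, C6 is a bare methylene end, and N8 bears a methyl group. On the alkyne side, C2 carries a hydrogen and C7 carries the chlorine. The methyl member starts from the same ylide, with `[CH:2]#[C:7]C` as its alkyne. There a methyl group sits on C7 in place of the chlorine, and that is the one change.

Now I place it. C4-C7 forms and C6-C2 forms, so two new bonds close a ring of five atoms. C4-N8 drops to a single bond. C7 and C2 end up joined by the ring double bond. The varied group therefore sits directly on an atom that gains a bond.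

What would one guess from this alone? The forecaster reasoned that the electron-rich ylide would feed its filled orbital into the empty orbital of the alkyne. It reasoned that chlorine would lower that empty orbital, and it thought that the methyl group would raise it. The forecaster concluded that the chloro member should have the lower barrier, and it put a figure on the gap.

The level is ωB97M-V/def2-TZVP//B3LYP-D3(BJ)/def2-SVP in the gas phase, the energies are given in electronic energy and a barrier is counted from the separated molecules, unless something else is named. On the direction, the blind forecast that the chloro member would have the lower barrier holds: the barrier in electronic energy above the separated molecules at ωB97M-V/def2-TZVP//B3LYP-D3(BJ)/def2-SVP in the gas phase for the methyl member, 1.1 kcal/mol, is higher than that for the chloro member, -1.7 kcal/mol. The blind forecast of 3.0 kcal/mol for the gap by which the chloro member would lie below the other, both barriers taken in electronic energy above the separated molecules at ωB97M-V/def2-TZVP//B3LYP-D3(BJ)/def2-SVP in the gas phase, came out 0.2 kcal/mol too large, which counts as a hit. Going from the chloro member to the methyl member, the barrier in electronic energy above the separated molecules at ωB97M-V/def2-TZVP//B3LYP-D3(BJ)/def2-SVP in the gas phase of the methyl member lies 2.8 kcal/mol above that of the chloro member.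

Next I open up each transition state. Charges are IAO charges and bond orders are Wiberg bond orders in the IAO basis, at B3LYP-D3(BJ)/def2-SVP. The change sits on C7. I ask about C4-C7 and then its partner C6-C2. C4-C7 and C6-C2 are about equally far along at the transition state of the chloro member. How far have the new bonds come in each member? The mean share of their change in bond order that the two forming bonds have made at the transition state of the methyl member, 18%, is larger than that at the transition state of the chloro member, 12%. Where does that place the saddle point on the path? The transition state is early in both members.

Now the atoms. C7 carries the group I changed, so I take it next. The charge on C7 at the transition state of the chloro member, -0.15 e, is more negative than that at the transition state of the methyl member, -0.07 e. Then I go to the methylene end of the ylide. The charge on C6 at the transition state of the methyl member, -0.31 e, is more positive than that at the transition state of the chloro member, -0.34 e. I check the remaining two reacting carbons and the balance between the bonds. The two members are about the same in the charge on C4, the charge on C2 and the synchronicity, all at the transition state.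

Where does the step end? The reaction energy in electronic energy between the separate, relaxed molecules of the two sides at ωB97M-V/def2-TZVP//B3LYP-D3(BJ)/def2-SVP in the gas phase for the methyl member, -91.6 kcal/mol, is higher than that for the chloro member, -100.4 kcal/mol.

One more look at the two barriers, with the functional of the geometries: the barrier in electronic energy above the separated molecules at B3LYP-D3(BJ)/def2-SVP in the gas phase for the methyl member, -1.1 kcal/mol, is higher than that for the chloro member, -4.3 kcal/mol.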